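Here is what you have on the board today: `CCc1cnc(OCC(C)(C)[OH:8])c(-c2ccc(S(C)(=O)=O)cc2)c1.Cn1cc[n+:7]([C:3](C)=O)c1.CC(C)C(=O)[O-:2]>>CCc1cnc(OCC(C)(C)[O:8][C:3](C)=O)c(-c2ccc(S(C)(=O)=O)cc2)c1.CC(C)C(=O)[OH:2].Cn1cc[n:7]c1`. Read the left side first. The substrate has a six-membered ring with one nitrogen. That ring carries an ethyl group, a phenyl ring with a methylsulfonyl group, and an ether side chain. The chain ends in O8-H8, and O8 is bonded to a carbon that bears two methyl groups. The acetyl methylimidazolium has a positive charge drawn on N7, and N7 is bonded to the acetyl carbon C3. The isobutyrate has its negative charge drawn on O2. Now compare the right side. O8-C3 forms and H8-O2 forms, while C3-N7 breaks and O8-H8 breaks.

The change drawn is an acyl transfer from an acyl imidazolium ion to an alcohol, with a carboxylate taking the proton.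

What can you say from the drawings alone? The forecaster saw the structures, the bonds that change, the method and the questions, but no number. How high should the barrier be? The forecaster pictured the reactants in the gas phase as a tightly bound ion pair. It reasoned that this binding should raise the barrier somewhat because the charges must reorganize. The forecaster judged the acyl cation highly electrophilic and the carboxylate a strong base in the gas phase. Both should lower the barrier. The two methyl groups next to the carbinol carbon should hinder approach to C3 and add to the barrier.

And the lengths at the transition state? The forecaster reasoned that the carboxylic acid formed would be much more acidic than the alcohol in the gas phase. The proton should therefore be well advanced toward O2, near the midpoint but closer to O8. The forming O8-C3 bond should be longer than a normal single bond but substantial because the addition to the carbonyl should drive the proton transfer.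

Now you can open the calculation. The neural network potential OrbMol v2 yielded both energies and geometries. The potential aims to copy ωB97M-V/def2-TZVPD. A small network taught on like steps at the potential's target DFT level adjusted the electronic energies and left the geometries unchanged. Energies are gas-phase electronic energy, measured from the reactant-side minimum; in that minimum the molecules form a single complex.

So how high does the barrier lie? The calculation yields a barrier of 7.8 kcal/mol; the blind forecast of 14.0 kcal/mol for the barrier lies 6.2 kcal/mol over the calculated value. The step as a whole comes with a -19.8 kcal/mol reaction energy between the minima at either end, the products staying together as one complex. Only one starting arrangement and conformer of the partners was followed.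

What do the bonds look like? For the proton's old bond, the reactants show O8-H8 measuring 1.00 Å at the path's start, and the saddle point shows O8-H8 at 1.24 Å at the saddle point. The guess of 1.28 Å for O8-H8 is 0.04 Å longer than the calculated value. On the receiving side, the saddle point has H8-O2 measuring 1.17 Å at the saddle, and the product has an H8-O2 distance of 0.98 Å at the path's end. At the saddle the proton is closer to O2, so the guess that it would be closer to O8 did not hold. And the bond to the leaving ring? You read a C3-N7 distance of 1.47 Å at the reactant end of the path in the reactants and a C3-N7 distance of 1.53 Å at the saddle point at the transition state.

The Wiberg bond orders were computed with GFN2-xTB. The saddle point carries a bond order of 0.35 for O8-H8 in the transition structure, a bond order of 0.47 for H8-O2 and a bond order of 0.80 for C3-N7. For the new bond from the alcohol oxygen to the acyl carbon, you find a bond order of 0.39 for O8-C3. What about its length? The product shows O8-C3 of length 1.36 Å at the end of the path, and the saddle point shows O8-C3 at 1.89 Å in the transition state. The forecast of 1.72 Å for O8-C3 is 0.17 Å shorter than the calculated value. Zero-point energy is left out of the electronic energies, while a hydrogen moves in this step. The path ends with the imidazole off the carbon, and a shallow adduct in between cannot be ruled out at the reference level.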